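In the ketene `Br[C:3]([CH:5]=[C:2]=[O:4])=[O:8]`, the acyl carbon C3 carries a bromine atom and the carbonyl oxygen O8. C3 is joined to C5, which bears one hydrogen and is double-bonded to the ketene carbon C2, and C2 is double-bonded to O4. The partner `[CH:7]#[CH:6]` has one hydrogen on each of C6 and C7 and no substituent. The step as drawn is `Br[C:3]([CH:5]=[C:2]=[O:4])=[O:8].[CH:7]#[CH:6]>>Br[c:3]1[cH:5][c:2](=[O:4])[cH:6][cH:7][o:8]1`. O8-C7 and C2-C6 are the new bonds. The product is a six-membered ring, with the bromine atom on C3 and O4 on C2.

As drawn, from left to right, this step is a [4+2] cycloaddition of an alpha-oxoketene with an alkyne to a 4H-pyran-4-one.

From the structures one would expect an electron-poor ketene with an exposed central carbon to react at a lowered cost. The forecaster reasoned that an alkyne without a donor group or a polarized pi bond would be a poor partner. The barrier should therefore stand above that of a partner with a heteroatom. For the overall energy, a ketene pi bond and an alkyne pi bond should both give way to two sigma bonds. The forecaster argued that consuming the reactive ketene should pay off further, and that a conjugated ring with a normal ketone should add to the gain.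

How high is the barrier, and which number deserves that name? From here on, unless something else is named, an energy here is an electronic energy at ωB97M-V/def2-TZVP on geometries from B3LYP-D3(BJ)/def2-SVP in the gas phase, and a barrier is counted from the separated molecules. The calculation finds a 24.3 kcal/mol barrier in electronic energy above the separated molecules at ωB97M-V/def2-TZVP//B3LYP-D3(BJ)/def2-SVP in the gas phase. The blind forecast of 27.0 kcal/mol for the barrier in electronic energy above the separated molecules at ωB97M-V/def2-TZVP//B3LYP-D3(BJ)/def2-SVP in the gas phase came out 2.7 kcal/mol too high.

Electronic energy is the first kind of energy in a series. The next kind brings a 25.5 kcal/mol barrier in electronic energy with zero-point energy above the separated molecules at ωB97M-V/def2-TZVP//B3LYP-D3(BJ)/def2-SVP in the gas phase. The enthalpy of activation is the enthalpy difference between the saddle point and the starting point, which counts zero-point energy, thermal energy and the pressure-volume term on top of the electronic energy. For this step the enthalpy shows a 24.6 kcal/mol barrier in enthalpy above the separated molecules at ωB97M-V/def2-TZVP//B3LYP-D3(BJ)/def2-SVP in the gas phase. The harmonic free energy shows a 35.4 kcal/mol barrier in free energy (harmonic, 1 atm) above the separated molecules at ωB97M-V/def2-TZVP//B3LYP-D3(BJ)/def2-SVP in the gas phase. Treating the low modes separately brings a 35.7 kcal/mol barrier in free energy (low modes after Grimme, 1 atm) above the separated molecules at ωB97M-V/def2-TZVP//B3LYP-D3(BJ)/def2-SVP in the gas phase. The molar standard state brings a 33.5 kcal/mol barrier in free energy (harmonic, 1 M) above the separated molecules at ωB97M-V/def2-TZVP//B3LYP-D3(BJ)/def2-SVP in the gas phase and a 33.8 kcal/mol barrier in free energy (low modes after Grimme, 1 M) above the separated molecules at ωB97M-V/def2-TZVP//B3LYP-D3(BJ)/def2-SVP in the gas phase.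

The count may also start from the complex of the two partners, the minimum at the reactant end of the path. From that zero the step has a 26.6 kcal/mol barrier in electronic energy above the complex of the two partners at ωB97M-V/def2-TZVP//B3LYP-D3(BJ)/def2-SVP in the gas phase. The same zero gives a 28.9 kcal/mol barrier in free energy (low modes after Grimme, 1 atm) above the complex of the two partners at ωB97M-V/def2-TZVP//B3LYP-D3(BJ)/def2-SVP in the gas phase. Counted from the complex of the two partners the barrier in electronic energy at B3LYP-D3(BJ)/def2-SVP in the gas phase is 3.2 kcal/mol higher than counted from the separated molecules. One caution: in a basis of this size each partner borrows the other's basis functions once the two are close, which lowers the complex and the transition state by a few kcal/mol against the separated molecules (basis-set superposition).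

Where does the step lead? The path shows a reaction energy of -48.4 kcal/mol in electronic energy between the minima at the two ends of the path at B3LYP-D3(BJ)/def2-SVP in the gas phase. The step has a reaction energy of -44.7 kcal/mol in electronic energy between the minima at the two ends of the path at ωB97M-V/def2-TZVP//B3LYP-D3(BJ)/def2-SVP in the gas phase. The calculation also places a reaction energy of -47.0 kcal/mol in electronic energy between the separate, relaxed molecules of the two sides at ωB97M-V/def2-TZVP//B3LYP-D3(BJ)/def2-SVP in the gas phase. The blind forecast of -50.0 kcal/mol for the reaction energy in electronic energy between the separate, relaxed molecules of the two sides at ωB97M-V/def2-TZVP//B3LYP-D3(BJ)/def2-SVP in the gas phase came out 3.0 kcal/mol too low.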